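`CC(C)[C:1]([CH2:5][CH2:2][CH:4]=[CH2:7])=[CH2:3]`

A: On seeing `C=CCCC(=C)C(C)C`, the forecaster thought of a shift within a chain of six carbons. The chain runs C3, C1, C5, C2, C4, C7, and an isopropyl group stands on C1.

B: Write out what the drawing demands, so that we talk about the same bonds.

A: Here is the labelled reaction: `CC(C)[C:1]([CH2:5][CH2:2][CH:4]=[CH2:7])=[CH2:3]>>CC(C)[C:1](=[CH2:5])[CH2:3][CH2:7][CH:4]=[CH2:2]`. C2-C5 breaks. C7-C3 forms. The double bond C1-C3 drops to a single bond while C5-C1 rises to a double bond. On the other side of the chain, C7-C4 drops to a single bond and C4-C2 rises to a double bond.

B: And the two sides of the arrow are the same molecule with its atoms permuted?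

A: Yes, the plain structures are identical. The forecaster reasoned that the two ends should therefore lie at equal energy. It reasoned that the saddle point should then lie midway between them, and that the two partial bonds should be equally long.

B: What did it make of the isopropyl group?

A: The forecaster argued that C1 is an inner carbon of the chain and that the alkyl group there should stabilize the cyclic arrangement mildly. It expected the barrier to come out slightly below that of the unsubstituted parent diene. For the distances, the forecaster pictured partial bonds between a full single bond and a nonbonded contact. It thought that the alkyl group would pull the saddle point toward the tighter side, and it guessed one and the same value for both bonds.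

B: Good. Now the geometry from the calculation. What does the ring look like?

A: The six reacting atoms form a ring at the transition state, in a chair shape. The calculation gives lengths of 2.08 Å for C7-C3 and 2.07 Å for C2-C5 at the transition state. For reference, the path starts with C2-C5 at 1.54 Å at the reactant end of the path and ends with C7-C3 at 1.55 Å at the product end of the path.

B: How far has each bond gone in terms of bond order?

A: A word on definitions: the charges are IAO charges and the bond orders are of Wiberg's kind, in the IAO basis, at B3LYP-D3(BJ)/def2-SVP. The calculation gives a bond order of 0.48 for C7-C3 at the transition state and a bond order of 0.49 for C2-C5. As for progress, the two forming and breaking bonds have made 50% of their change in bond order on average.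

B: And the four bonds of the two allyl halves?

A: On the side of C4, the calculation gives a bond order of 1.43 for C4-C2 and a bond order of 1.44 for C7-C4. On the side of C1 it gives a bond order of 1.41 for C5-C1 and a bond order of 1.41 for C1-C3.

B: Is there any hint of a second stage along the path?

A: According to the calculation, the path has a single stage. It also finds a synchronicity of 0.98 at the transition state and a single imaginary frequency of 527i cm-1.

B: Then the energy. State the convention before any value.

A: Throughout, energies are given in electronic energy at ωB97M-V/def2-TZVP//B3LYP-D3(BJ)/def2-SVP in the gas phase, unless something else is named, and a barrier is counted from the reactant at its lowest located minimum. The calculation gives a barrier of 39.1 kcal/mol in electronic energy above the reactant at its lowest located minimum at ωB97M-V/def2-TZVP//B3LYP-D3(BJ)/def2-SVP in the gas phase.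

B: How does that value depend on the functional?

A: On that question, the same saddle point gives a barrier in electronic energy above the reactant at its lowest located minimum in the gas phase of 33.2 kcal/mol at B3LYP-D3(BJ)/def2-SVP, 34.7 kcal/mol at B3LYP/6-31G(d), 38.7 kcal/mol at ωB97X-D/6-311+G(d,p), 39.1 kcal/mol at ωB97X-D/def2-TZVP and 39.1 kcal/mol at ωB97M-V/def2-TZVP.

B: And the balance between the two ends?

A: The calculation gives a reaction energy of 0.6 kcal/mol in electronic energy between the separate, relaxed molecules of the two sides at ωB97M-V/def2-TZVP//B3LYP-D3(BJ)/def2-SVP in the gas phase.

B: Let us go through the guesses one by one. The height of the climb?

A: On the energy, the blind forecast of 33.0 kcal/mol for the barrier in electronic energy above the reactant at its lowest located minimum at ωB97M-V/def2-TZVP//B3LYP-D3(BJ)/def2-SVP in the gas phase came out 6.1 kcal/mol too low.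

B: The place of the saddle point along the path?

A: On that, the blind forecast that the transition state would be central holds: this is a central transition state.

B: The new bond?

A: For the distance, the blind forecast of 2.00 Å for C7-C3 at the transition state came out 0.08 Å too short, which counts as a hit.

B: And the bond that is given up?

A: There, the forecast of 2.00 Å for C2-C5 came out 0.07 Å too short, which counts as a hit.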